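`COC[CH2:3][OH:1].CC(C)[CH:8]=[O:7]>>COC[CH:3]=[O:1].CC(C)[CH2:8][OH:7]`

`Brc1ccc([CH2:3][OH:1])cc1.CC(C)[CH:8]=[O:7]>>Brc1ccc([CH:3]=[O:1])cc1.CC(C)[CH2:8][OH:7]`

The two reactions drawn here belong to one class: read from left to right, each is an uncatalysed transfer of two hydrogens from an alcohol to a carbonyl group.

The single change between the two structures is the group bonded to C3: the methoxymethyl member carries a methoxymethyl group there, and the 4-bromophenyl member carries a 4-bromophenyl group. C3 is itself one of the reacting atoms, so the changed group sits directly on an atom whose bonds change. In each member the alcohol is primary: C3 bears the hydroxyl oxygen O1, which holds H1, and also H3 and a second hydrogen. The methoxymethyl group is a methylene carbon joined through an ether oxygen to a methyl group. The 4-bromophenyl group is a benzene ring with bromine para to the ring carbon bonded to C3. The partner in both members is isobutyraldehyde, whose carbonyl carbon C8 is double-bonded to O7 and bears an isopropyl group. Two bonds form, H3-C8 and H1-O7, and two break, H3-C3 and O1-H1. C3-O1 rises to a double bond, and C8-O7 drops to a single bond. Each alcohol thereby becomes an aldehyde that keeps its group on C3, and isobutyraldehyde becomes isobutanol, with the former H3 on C8 and the former H1 on O7.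

The zero of both barriers is the separated molecules; at 1.0 kcal/mol or less a gap counts as too close to call; no structure is optimised anew for the other kind of energy: geometries and harmonic frequencies are those of B3LYP-D3(BJ)/def2-SVP; all barriers here come from one level, B3LYP-D3(BJ)/def2-SVP, in the gas phase; a free energy here means 298.15 K and an ideal gas at 1 atm for every molecule; two freely moving molecules have become one body at the saddle point, which trades translation and rotation for vibration, and the free energy counts this trade where the electronic energy does not.

The methoxymethyl member's barrier stands at 20.5 kcal/mol and the 4-bromophenyl member's at 16.3 kcal/mol in electronic energy; the gap is 4.2 kcal/mol, and the lower barrier is the 4-bromophenyl member's.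

The methoxymethyl member comes to a barrier of 29.5 kcal/mol in free energy, the 4-bromophenyl member to one of 26.2 kcal/mol; the 4-bromophenyl member's is the lower by 3.3 kcal/mol.

Going from electronic energy to free energy, the barrier of the methoxymethyl member moves by +9.0 kcal/mol, that of the 4-bromophenyl member by +9.9 kcal/mol; the 4-bromophenyl member's barrier less the methoxymethyl member's makes a gap of -4.2 kcal/mol before the change and of -3.3 kcal/mol after, a move of 0.9 kcal/mol.

For the 250 pairs counted in this class, which 226 reactions make up, a barrier's move has a median size of 9.8 kcal/mol, a gap's move one of 0.5 kcal/mol, and eight of ten gaps move by no more than 0.9 kcal/mol; 136 of the pairs have a gap that is called in electronic energy: in free energy the order is kept in 110 of these, turned round in none and too close to call in 26; this pair is one of those counted.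

When a further pair of the class is taken up, carry the gap over from electronic energy to free energy unchanged and allow 0.9 kcal/mol, which covers eight cases of ten; the barriers themselves move at least twice as far: 9.8 kcal/mol in the median against 0.5 kcal/mol; these numbers are on the change of the kind of energy alone, not on how true the harmonic treatment is.

The gap of this pair moves by 0.9 kcal/mol, which lies within the 0.9 kcal/mol that covers eight cases of ten; and the order stands: the lower barrier is the 4-bromophenyl member's in electronic energy and in free energy.

How often such an estimate holds was counted on some computed cases of the class; for further cases it may hold less often.

Outside that comparison, on the same geometries, the more reliable ωB97M-V/def2-TZVP gives electronic barriers of 29.1 kcal/mol for the methoxymethyl member and 25.4 kcal/mol for the 4-bromophenyl member.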